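The step is drawn as `C/[N:5]=[CH:9]/[N-:4][N+:3]#[C:1]c1ccc(C#N)cc1>>C[n:5]1[cH:9][n:4][n:3][c:1]1-c1ccc(C#N)cc1`. A methyl group sits on N5, a hydrogen on C9, and C1 carries a phenyl ring with a cyano group at its para position. N3 bears the positive formal charge and N4 the negative one, and N3 stands between N4 and C1 in the open chain. The step drawn here, read from left to right, is a ring closure of an N-imidoyl nitrile imine to a 4H-1,2,4-triazole. C1-N5 is the bond that forms, and it joins the two ends of the chain C1, N3, N4, C9, N5, so a ring of five atoms closes. The methyl group then stands on a ring nitrogen, the cyanophenyl group stands on a ring carbon, and the product carries no formal charge.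

The saddle point for this closure and the minima on both sides were optimised at B3LYP-D3(BJ)/def2-SVP in the gas phase; every other level here is a single point on those structures. How high is the barrier at the geometry's own level? How far does the number differ when the energy of the same structures comes from another level? And what happens to the reaction energy? The setting, unless another is named: electronic energy, B3LYP-D3(BJ)/def2-SVP, the gas phase, with a barrier measured from the reactant at its lowest located minimum.

The shifts come first. One level keeps the functional and changes the basis set: in electronic energy in the gas phase, the change from B3LYP-D3(BJ)/def2-SVP to B3LYP-D3(BJ)/6-31G(d)//B3LYP-D3(BJ)/def2-SVP lowers the barrier, counted from the reactant at its lowest located minimum, by 1.2 kcal/mol. A second functional enters with the basis set of the geometry's own level: in electronic energy in the gas phase, the change from B3LYP-D3(BJ)/def2-SVP to ωB97X-D/def2-SVP//B3LYP-D3(BJ)/def2-SVP moves the barrier, counted from the reactant at its lowest located minimum, by 0.1 kcal/mol: the two values count as about the same. That second functional also appears with a further basis set: in electronic energy in the gas phase, the change from B3LYP-D3(BJ)/def2-SVP to ωB97X-D/def2-TZVP//B3LYP-D3(BJ)/def2-SVP moves the barrier, counted from the reactant at its lowest located minimum, by 0.0 kcal/mol: the two values count as about the same. A third functional, paired with that further basis set, ends the series: in electronic energy in the gas phase, the change from B3LYP-D3(BJ)/def2-SVP to M06-2X/def2-TZVP//B3LYP-D3(BJ)/def2-SVP raises the barrier, counted from the reactant at its lowest located minimum, by 1.2 kcal/mol.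

Now the barriers themselves, in the same sequence. The reference for the ring closure is a barrier of 5.9 kcal/mol at B3LYP-D3(BJ)/def2-SVP in the gas phase, in electronic energy, above the reactant at its lowest located minimum. With the basis set exchanged, the same saddle point stands at a barrier of 4.7 kcal/mol at B3LYP-D3(BJ)/6-31G(d)//B3LYP-D3(BJ)/def2-SVP in the gas phase, in electronic energy, above the reactant at its lowest located minimum. The second functional yields a barrier of 5.8 kcal/mol at ωB97X-D/def2-SVP//B3LYP-D3(BJ)/def2-SVP in the gas phase, in electronic energy, above the reactant at its lowest located minimum. Its entry with the further basis set is a barrier of 5.9 kcal/mol at ωB97X-D/def2-TZVP//B3LYP-D3(BJ)/def2-SVP in the gas phase, in electronic energy, above the reactant at its lowest located minimum. The third functional ends the series with a barrier of 7.1 kcal/mol at M06-2X/def2-TZVP//B3LYP-D3(BJ)/def2-SVP in the gas phase, in electronic energy, above the reactant at its lowest located minimum.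

Now the reaction energies for the passage from `C/N=C/[N-][N+]#Cc1ccc(C#N)cc1` to `Cn1cnnc1-c1ccc(C#N)cc1`, again in the same sequence. The reference here is a -52.4 kcal/mol reaction energy at B3LYP-D3(BJ)/def2-SVP in the gas phase, in electronic energy, between the reactant and the product, each at its lowest located minimum. The exchanged basis set yields a -54.0 kcal/mol reaction energy at B3LYP-D3(BJ)/6-31G(d)//B3LYP-D3(BJ)/def2-SVP in the gas phase, in electronic energy, between the reactant and the product, each at its lowest located minimum. The second functional brings a -61.0 kcal/mol reaction energy at ωB97X-D/def2-SVP//B3LYP-D3(BJ)/def2-SVP in the gas phase, in electronic energy, between the reactant and the product, each at its lowest located minimum. With the further basis set, its entry is a -59.2 kcal/mol reaction energy at ωB97X-D/def2-TZVP//B3LYP-D3(BJ)/def2-SVP in the gas phase, in electronic energy, between the reactant and the product, each at its lowest located minimum. The calculation ends with a -57.4 kcal/mol reaction energy at M06-2X/def2-TZVP//B3LYP-D3(BJ)/def2-SVP in the gas phase, in electronic energy, between the reactant and the product, each at its lowest located minimum.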